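How high is the barrier when the hydride on ruthenium reaches the ketone carbon? The answer begins with the drawing. `N#Cc1cc([C:5](C2CC2)=[O:6])n2ccccc12.[RuH2:4]<-1<-2(<-[P](C)(CC[NH:3]1CC[P]2(C)C)C)<-[C-]#[O+]>>N#Cc1cc([C@H:5](C2CC2)[O-:6])n2ccccc12.[RuH+:4]<-1<-2(<-[NH:3](CC[P]1(C)C)CC[P]2(C)C)<-[C-]#[O+]`. Both geometries and energies rest on OrbMol v2, which is a neural network potential. On the left stands the ketone, whose carbon C5 carries O6, a cyclopropyl ring and a fused aromatic ring system with a nitrile group at its far side. The change drawn is a hydride transfer from ruthenium to a carbonyl carbon, which gives an ion pair. Now read the metal partner. The ligands of Ru4 at the start include carbon monoxide and an amine pincer with two dimethylphosphino arms. Ru4 also holds a further hydride beside H4, and the amine nitrogen N3 of the pincer carries H3. On the right, C5 bears the former H4 and a negatively charged O6, while the metal centre carries a positive charge. By the drawing, C5-H4 forms while Ru4-H4 breaks. This is a single step of the cycle, from a complex treated as already formed. The drawing leaves three questions open. How do the partners lie in the reactant form? How far has H4 travelled at the transition state, and does H3 reach O6? Does H4 part from the metal in the product form?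

Take the reactant form first. At the start the two drawn molecules make up a single complex. No bond lengths are given for the start and the end, as too few were checked. Turn next to the transition state. At the transition state C5-H4 stands at 1.61 Å, and Ru4-H4 measures 1.77 Å in the transition state. O6···H3 is 1.73 Å in the transition structure, and at the saddle point N3-H3 measures 1.04 Å. The angle Ru4-H4-C5 measures 148° in the transition structure, and at the saddle point the angle N3-H3-O6 comes to 165°. O6-C5 is 1.26 Å at the saddle point, and Ru4-N3 reads 2.18 Å in the transition state. The product form comes last. At the end H3 is still on N3 and holds O6, and the two ions lie together as a pair. At the end H4 still bridges to Ru4, though no bond is drawn.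

The energies complete the answer. OrbMol v2 imitates ωB97M-V/def2-TZVPD; a small network taught at that level on like steps corrected its electronic energies. Zero-point energy is not part of the electronic energies, while a hydrogen moves in this step. The scale is gas-phase electronic energy, from the starting form. The forward step takes a climb of 5.0 kcal/mol to the saddle point. Just one starting conformer and arrangement of the partners was followed. The second minimum sits 1.7 kcal/mol above the first, and the product form faces an activation barrier of 3.3 kcal/mol for the way back.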